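Here is the reaction on the board today, and I want you to read it slowly: `CCC[C:6]#[N+:3][S-:2].FC(F)(F)[C:7]#[CH:9]>>CCC[c:6]1[n:3][s:2][cH:9][c:7]1C(F)(F)F`. The forecaster thought of a fragile high-energy dipole that would add across the triple bond in one transition state. As drawn, from left to right, this step is a 1,3-dipolar cycloaddition of a nitrile sulfide to an alkyne. Partner A is `CCC[C:6]#[N+:3][S-:2]`, which bears S2, N3 and C6, and partner B is `[CH:9]#[C:7]C(F)(F)F`, which bears C7 and C9.

Now read the drawing with me, atom by atom, with a pencil and no computer. C6 carries the propyl chain and stands in a triple bond to N3. N3 bears S2, and S2 sits at the end of that row of three atoms. In the other molecule C7 carries the trifluoromethyl group and stands in a triple bond to C9, which holds the hydrogen. What does the right-hand side tell you? The product is a five-membered ring. Walk around it and you meet C6, N3, S2, C9 and C7 in turn. So C6-C7 is a new bond and S2-C9 is a new bond.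

What could you commit to with nothing but these drawings? The forecaster reasoned that closing the ring would release a great deal of energy. It reasoned that so fragile a dipole should need no large push. From those two thoughts the forecaster inferred a figure for the barrier above the complex of the two partners. And the geometry at the top of that barrier? The forecaster reasoned that sulfur would form long bonds, and it expected S2-C9 to stand longer than C6-C7 at the transition state. It expected C6-C7 to stay some way from its final value too. The forecaster guessed a distance for each of the two. What would the transition state look like as a whole? With so much energy to release, the forecaster expected an early transition state with both new bonds only partly formed.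

Now let us turn to the calculation and take these items one at a time. Unless something else is named, an energy here is an enthalpy at ωB97M-V/def2-TZVP on geometries from B3LYP-D3(BJ)/def2-SVP in the gas phase, and a barrier is counted from the complex of the two partners. The step as a whole comes with a reaction energy of -84.4 kcal/mol in enthalpy between the minima at the two ends of the path at ωB97M-V/def2-TZVP//B3LYP-D3(BJ)/def2-SVP in the gas phase. How high is the climb to the saddle point? The barrier in enthalpy above the complex of the two partners in the gas phase, always with the saddle point and the minima on both sides as optimised at B3LYP-D3(BJ)/def2-SVP, comes to 8.3 kcal/mol at B3LYP-D3(BJ)/def2-SVP, 11.0 kcal/mol at M06-2X/6-311+G(d,p), 11.2 kcal/mol at M06-2X/6-31G(d), 7.5 kcal/mol at PBE0-D3(BJ)/def2-SVP and 11.0 kcal/mol at ωB97M-V/def2-TZVP. The blind forecast of 12.0 kcal/mol for the barrier in enthalpy above the complex of the two partners at ωB97M-V/def2-TZVP//B3LYP-D3(BJ)/def2-SVP in the gas phase came out 1.0 kcal/mol too high, which counts as a hit.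

What does the saddle point cost each partner? The electronic distortion energy of partner A at B3LYP-D3(BJ)/def2-SVP in the gas phase, 10.0 kcal/mol, is larger than that of partner B, 8.7 kcal/mol. Set against that cost stands an electronic interaction energy of -17.8 kcal/mol between the two distorted partners at the transition state at B3LYP-D3(BJ)/def2-SVP in the gas phase.

Turn now to the two contacts, starting with the carbon end. The optimised structure has C6-C7 at 2.41 Å at the transition state. The forecast of 2.30 Å for C6-C7 came out 0.11 Å too short, which counts as a hit. And at the sulfur end? The saddle point has S2-C9 at 2.66 Å. The forecast of 2.50 Å for S2-C9 came out 0.16 Å too short. Where do the two contacts settle? The ring has C6-C7 at 1.44 Å at the product end of the path and S2-C9 at 1.72 Å.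

That leaves the look of the transition state, and for it you need one convention: the bond orders are of Wiberg's kind, in the IAO basis and the charges are IAO charges, at B3LYP-D3(BJ)/def2-SVP. The path has a single stage. Take the charges next. S2 carries -0.15 e on S2 at the reactant end of the path and 0.03 e on S2 at the transition state. C7 carries -0.11 e on C7 at the reactant end of the path and -0.16 e on C7 at the transition state. C9 carries -0.11 e on C9 at the reactant end of the path and -0.14 e on C9 at the transition state.

What do the bonds themselves show? The two new contacts stand at a bond order of 0.19 for C6-C7 and a bond order of 0.26 for S2-C9. The two old multiple bonds stand at a bond order of 2.25 for C6-N3 and a bond order of 2.60 for C7-C9. How far have the new contacts come? C6-C7 has made 16% of its change in bond order, and S2-C9 has made 20% of its change in bond order. The two forming bonds have made 18% of their change in bond order on average. Beside that figure stands a synchronicity of 0.88 at the transition state. The blind forecast that the transition state would be early holds: the transition state is early.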